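In the reaction `O=[S@@:3]1[O:6][CH2:8][CH:1]=[CH:4][C@H:7]1C1CCC1>>O=[S:3]=[O:6].C1CC(/[CH:7]=[CH:4]/[CH:1]=[CH2:8])C1`, a cyclobutyl group and one hydrogen sit on C7, next to the sulfur S3, while C8 is a methylene carbon bonded to O6. As drawn, from left to right, this step is a retro-hetero-Diels-Alder loss of sulfur dioxide from a sultine to a diene. The reactant `O=[S@@:3]1[O:6][CH2:8][CH:1]=[CH:4][C@H:7]1C1CCC1` is a six-membered ring of S3, O6, C8, C1, C4 and C7, with a double bond between C1 and C4. S3 carries a further oxygen outside the ring, doubly bonded to it, and is singly bonded to O6 and C7; S3 and C7 are both drawn as stereocentres. The product side holds two molecules: sulfur dioxide `O=[S:3]=[O:6]` and the diene `[CH2:8]=[CH:1]/[CH:4]=[CH:7]/C1CCC1`, whose four-carbon chain runs C7, C4, C1, C8. Two bonds break: C7-S3 and C8-O6. No new bond joins atoms that were unbonded in the reactant. C7-C4 rises to a double bond, drawn trans. C1-C8 also rises to a double bond, and C8 is the methylene end of the diene. C4-C1 drops to a single bond. O6-S3 rises to a double bond, which leaves sulfur with two double bonds to oxygen. One set of geometries, optimised at B3LYP-D3(BJ)/def2-SVP, serves both levels; reaction energies are differences between the separate, relaxed molecules of the two sides; all energies are electronic energies in the gas phase. This step's reaction energy reads 6.0 kcal/mol at B3LYP/def2-SVP and 14.8 kcal/mol at B3LYP-D3(BJ)/def2-SVP, a shift of +8.8 kcal/mol. In this class, with 326 steps counted, shifts run from +6.0 kcal/mol to +8.9 kcal/mol in eight cases of ten, with a median of +7.7 kcal/mol; this step, one of those counted, lies inside that span. For a further step in this class, the class's rule gives its reaction energy at B3LYP-D3(BJ)/def2-SVP as the one at B3LYP/def2-SVP plus 7.7 kcal/mol, usually to within 1.7 kcal/mol, as far as that span reaches from the median; the margin is on the shift between the two levels alone, not on how accurate either level is. Worked on this step, 6.0 kcal/mol plus 7.7 kcal/mol makes 13.7 kcal/mol; the calculation at B3LYP-D3(BJ)/def2-SVP has 14.8 kcal/mol; the difference, 1.1 kcal/mol, is inside the margin.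

How often such an estimate holds was counted on some computed cases of the class; for further cases it may hold less often.

The def2-SVP basis is too small for the bonds of oxidised sulfur. B3LYP-D3(BJ)/def2-SVP puts this step's reaction energy too high: on the same geometries ωB97M-V/def2-TZVP gives +8.5 kcal/mol.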